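What has to be made and broken in `[CH2:6]=[S+:5][O-:2].C[C:8]#[C:1]c1ncco1>>C[C:8]1=[C:1](c2ncco2)[CH2:6][S:5][O:2]1`? C6-C1 forms and O2-C8 forms, and no two atoms bonded on the left part company on the right. The step drawn here, read from left to right, is a 1,3-dipolar cycloaddition of a sulfine (a thiocarbonyl oxide) to an alkyne.

Take the two partners one at a time. In `[CH2:6]=[S+:5][O-:2]` you see three heavy atoms in a chain: C6 is a methylene end with two hydrogens, S5 stands in the middle with a formal positive charge, and O2 is the other end with a formal negative charge. C6 is doubly bonded to S5, and S5 is singly bonded to O2. What is the alkyne partner, `C[C:8]#[C:1]c1ncco1`? Its triple bond runs between C1 and C8. C8 carries a methyl group. C1 carries an oxazole ring, a five-membered ring of three carbons, one nitrogen and one oxygen, joined through the carbon that stands between the ring nitrogen and the ring oxygen.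

Which end of the sulfine goes to which end of the alkyne? As drawn, the methylene end C6 goes to C1, the carbon with the oxazole ring, and the oxygen end O2 goes to C8, the carbon with the methyl group. What becomes of the multiple bonds? C6-S5 drops to a single bond, and C1-C8, triple on the left, stands as a double bond on the right. The product `C[C:8]1=[C:1](c2ncco2)[CH2:6][S:5][O:2]1` has a new ring of five atoms, C1, C8, O2, S5 and C6, and it carries no formal charges; the methyl group and the oxazole ring stay on the two carbons of its double bond.

The geometries come from B3LYP-D3(BJ)/def2-SVP; the barriers, electronic energies in the gas phase, count from the complex of the two partners. At B3LYP-D3(BJ)/def2-SVP this step's barrier is 18.2 kcal/mol, at ωB97M-V/def2-TZVP 24.3 kcal/mol: a move by +6.1 kcal/mol. That move has a median of +6.8 kcal/mol in its class (42 steps computed alike) and runs from +5.9 kcal/mol to +7.6 kcal/mol in eight of ten: this step lies inside that span. Add the class's median to a barrier at B3LYP-D3(BJ)/def2-SVP: in eight of ten or more of these steps the sum lay within 0.9 kcal/mol of the barrier at ωB97M-V/def2-TZVP; on a next step of the class allow for as much. For this step too the sum came within the allowance: 25.0 kcal/mol, 0.7 kcal/mol from its barrier at ωB97M-V/def2-TZVP; taken as it is, the barrier at B3LYP-D3(BJ)/def2-SVP misses that at ωB97M-V/def2-TZVP by 6.1 kcal/mol; this step is itself among the 42 steps counted.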